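`FC(F)(F)[S@@:4](=[O:6])[S:8][CH2:1]c1ccccc1`

Start with sulfur S4 in the reactant: it carries the trifluoromethyl group, a double bond to O6 and a single bond to S8. Now follow the chain along. S8 is bonded to C1, and C1 bears the phenyl ring and H1. Here is the reaction as drawn: `FC(F)(F)[S@@:4](=[O:6])[S:8][CH2:1]c1ccccc1>>FC(F)(F)[S:4][OH:6].c1ccc([CH:1]=[S:8])cc1`.

As drawn, from left to right, this step is a syn elimination of a thiosulfinate over five centres, giving a thiocarbonyl compound and a sulfenic acid.

Which bonds have to change? H1-O6 forms, H1-C1 breaks and S8-S4 breaks. C1-S8 rises to a double bond, and S4-O6 drops to a single bond. At the transition state, O6, S4, S8, C1 and H1 form a ring of five atoms.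

How hard should that be? The forecaster reasoned that the sulfur-sulfur bond was weak and already long. It thought that the benzylic position would help, with the growing carbon-sulfur double bond conjugated to the phenyl ring. Against that, the trifluoromethyl group should make O6 a weaker base, and the new pi bond should be a weak one. The forecaster judged that these effects would partly offset one another. And where should the step end? The forecaster weighed a carbon-hydrogen bond and a sulfur-sulfur bond against an oxygen-hydrogen bond and a weak carbon-sulfur pi bond. It expected the products to lie above the reactant, and conjugation would be too little to reverse that.

Before any number, you need one convention: the setting, unless another is named: electronic energy, ωB97M-V/def2-TZVP//B3LYP-D3(BJ)/def2-SVP, the gas phase, with a barrier measured from the reactant at its lowest located minimum.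

So how high is the saddle point? The calculation places it at a barrier that comes to 26.3 kcal/mol in electronic energy above the reactant at its lowest located minimum at ωB97M-V/def2-TZVP//B3LYP-D3(BJ)/def2-SVP in the gas phase. The blind forecast of 27.0 kcal/mol for the barrier in electronic energy above the reactant at its lowest located minimum at ωB97M-V/def2-TZVP//B3LYP-D3(BJ)/def2-SVP in the gas phase came out 0.7 kcal/mol too high, which counts as a hit.

That number is still the bare electronic energy, so let us go through the other kinds. Zero-point energy is the vibrational energy that a molecule keeps even in its lowest state. With that term included, you arrive at a barrier that comes to 22.9 kcal/mol in electronic energy with zero-point energy above the reactant at its lowest located minimum at ωB97M-V/def2-TZVP//B3LYP-D3(BJ)/def2-SVP in the gas phase. What does enthalpy give? You get a barrier that comes to 22.6 kcal/mol in enthalpy above the reactant at its lowest located minimum at ωB97M-V/def2-TZVP//B3LYP-D3(BJ)/def2-SVP in the gas phase. Move on to free energy and you meet a barrier that comes to 23.3 kcal/mol in free energy (harmonic, 1 atm) above the reactant at its lowest located minimum at ωB97M-V/def2-TZVP//B3LYP-D3(BJ)/def2-SVP in the gas phase. Switch the standard state and you read a barrier that comes to 23.3 kcal/mol in free energy (harmonic, 1 M) above the reactant at its lowest located minimum at ωB97M-V/def2-TZVP//B3LYP-D3(BJ)/def2-SVP in the gas phase. Now take the low modes: Grimme's treatment gives a barrier that comes to 23.2 kcal/mol in free energy (low modes after Grimme, 1 atm) above the reactant at its lowest located minimum at ωB97M-V/def2-TZVP//B3LYP-D3(BJ)/def2-SVP in the gas phase. Keep that treatment, switch the standard state once again, and you have a barrier that comes to 23.2 kcal/mol in free energy (low modes after Grimme, 1 M) above the reactant at its lowest located minimum at ωB97M-V/def2-TZVP//B3LYP-D3(BJ)/def2-SVP in the gas phase.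

From where else can you count? The path offers a starting point of its own, and from it you find a barrier that comes to 26.3 kcal/mol in electronic energy above the minimum at the reactant end of the path at ωB97M-V/def2-TZVP//B3LYP-D3(BJ)/def2-SVP in the gas phase.

Where does the step lead? The path ends with a 5.7 kcal/mol reaction energy in electronic energy between the minima at the two ends of the path at ωB97M-V/def2-TZVP//B3LYP-D3(BJ)/def2-SVP in the gas phase. The geometry method alone gives a -3.3 kcal/mol reaction energy in electronic energy between the minima at the two ends of the path at B3LYP-D3(BJ)/def2-SVP in the gas phase. The separated products show a 12.3 kcal/mol reaction energy in electronic energy between the separate, relaxed molecules of the two sides at ωB97M-V/def2-TZVP//B3LYP-D3(BJ)/def2-SVP in the gas phase. The blind forecast of 7.0 kcal/mol for the reaction energy in electronic energy between the separate, relaxed molecules of the two sides at ωB97M-V/def2-TZVP//B3LYP-D3(BJ)/def2-SVP in the gas phase came out 5.3 kcal/mol too low.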